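In `C1COC([CH2:3][OH:5])O1.C1CC1[CH:9]=[O:1]>>C1COC([CH:3]=[O:5])O1.C1CC1[CH2:9][OH:1]`, the left side holds two molecules. In `[OH:5][CH2:3]C1OCCO1`, C3 carries the hydroxyl oxygen O5 and the hydrogen H3, and it is bonded to the ring carbon that carries both oxygens of a five-membered ring. In `[O:1]=[CH:9]C1CC1`, C9 is a carbonyl carbon, double-bonded to O1 and attached to a three-membered carbon ring. H5 sits on O5, and O1 carries no hydrogen. Across the arrow, H3 passes from C3 to C9 and H5 passes from O5 to O1. H3-C3 and O5-H5 break, while H3-C9 and H5-O1 form. C3-O5 rises to a double bond and C9-O1 drops to a single bond. The products are `O=CC1OCCO1` and `OCC1CC1`. The step drawn here, read from left to right, is an uncatalysed transfer of two hydrogens from an alcohol to a carbonyl group.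

The saddle point and the minima on both sides were optimised at B3LYP-D3(BJ)/def2-SVP in the gas phase, and every other level here is a single point on those structures. How high is the barrier at each level? What does the reaction energy come to? How far does each barrier lie from that of the geometry's own level, and in which direction?

For the energies that answer these questions, unless something else is named, an energy here is an electronic energy at B3LYP-D3(BJ)/def2-SVP in the gas phase and a barrier is counted from the separated molecules. On the optimised structures, the step has a barrier of 23.1 kcal/mol above the separated molecules, in electronic energy at B3LYP-D3(BJ)/def2-SVP in the gas phase. Two other levels share the basis set of the geometry's own level. One of them assigns the step a barrier of 28.7 kcal/mol above the separated molecules, in electronic energy at B3LYP/def2-SVP//B3LYP-D3(BJ)/def2-SVP in the gas phase. The other assigns it a barrier of 26.8 kcal/mol above the separated molecules, in electronic energy at ωB97X-D/def2-SVP//B3LYP-D3(BJ)/def2-SVP in the gas phase. Three levels use a second basis set. The opening one of these three gives a barrier of 24.9 kcal/mol above the separated molecules, in electronic energy at PBE0-D3(BJ)/def2-TZVP//B3LYP-D3(BJ)/def2-SVP in the gas phase. Next comes a barrier of 30.8 kcal/mol above the separated molecules, in electronic energy at M06-2X/def2-TZVP//B3LYP-D3(BJ)/def2-SVP in the gas phase. The remaining one gives a barrier of 31.8 kcal/mol above the separated molecules, in electronic energy at ωB97M-V/def2-TZVP//B3LYP-D3(BJ)/def2-SVP in the gas phase.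

The two sides of the step can be set against each other in the same way. The geometry's own level gives a reaction energy that comes to 9.7 kcal/mol between the separate, relaxed molecules of the two sides, in electronic energy at B3LYP-D3(BJ)/def2-SVP in the gas phase. In the same order of levels, the step then has a reaction energy that comes to 9.5 kcal/mol between the separate, relaxed molecules of the two sides, in electronic energy at B3LYP/def2-SVP//B3LYP-D3(BJ)/def2-SVP in the gas phase. Beside it stands a reaction energy that comes to 9.3 kcal/mol between the separate, relaxed molecules of the two sides, in electronic energy at ωB97X-D/def2-SVP//B3LYP-D3(BJ)/def2-SVP in the gas phase. With the second basis set, the calculation arrives at a reaction energy that comes to 8.4 kcal/mol between the separate, relaxed molecules of the two sides, in electronic energy at PBE0-D3(BJ)/def2-TZVP//B3LYP-D3(BJ)/def2-SVP in the gas phase. The next entry is a reaction energy that comes to 8.8 kcal/mol between the separate, relaxed molecules of the two sides, in electronic energy at M06-2X/def2-TZVP//B3LYP-D3(BJ)/def2-SVP in the gas phase. The step closes this series with a reaction energy that comes to 8.3 kcal/mol between the separate, relaxed molecules of the two sides, in electronic energy at ωB97M-V/def2-TZVP//B3LYP-D3(BJ)/def2-SVP in the gas phase.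

What remains is the distance of each barrier from that of the geometry's own level. The dispersion term of that level comes up at the start of this account. At B3LYP-D3(BJ)/def2-SVP, in electronic energy, the D3(BJ) dispersion term lowers the barrier, counted from the separated molecules, by 5.6 kcal/mol. The remaining level with the same basis set is next. Going from B3LYP-D3(BJ)/def2-SVP to ωB97X-D/def2-SVP//B3LYP-D3(BJ)/def2-SVP, in electronic energy in the gas phase, raises the barrier, counted from the separated molecules, by 3.7 kcal/mol. The three levels with the second basis set stand in the same order as before. Going from B3LYP-D3(BJ)/def2-SVP to PBE0-D3(BJ)/def2-TZVP//B3LYP-D3(BJ)/def2-SVP, in electronic energy in the gas phase, raises the barrier, counted from the separated molecules, by 1.8 kcal/mol. For the level after that, going from B3LYP-D3(BJ)/def2-SVP to M06-2X/def2-TZVP//B3LYP-D3(BJ)/def2-SVP, in electronic energy in the gas phase, raises the barrier, counted from the separated molecules, by 7.7 kcal/mol. The account closes with the remaining level, where going from B3LYP-D3(BJ)/def2-SVP to ωB97M-V/def2-TZVP//B3LYP-D3(BJ)/def2-SVP, in electronic energy in the gas phase, raises the barrier, counted from the separated molecules, by 8.7 kcal/mol.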